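`Br[C:5]#[N+:4][O-:3].C[C:2]1=[CH:9]CCC1=O`

C2 carries the group that varies, and C2 is itself a reacting atom. It sits in a cyclopentenone ring, where it is bonded to the ketone carbon on one side and double-bonded to C9 on the other. C9 carries one hydrogen and one ring methylene in all four members. The group on C2 is methyl in `CC1=CCCC1=O`, bromo in `O=C1CCC=C1Br`, methoxy in `COC1=CCCC1=O` and methoxycarbonyl in `COC(=O)C1=CCCC1=O`. The ring as drawn has five members in each of them, and the ketone and both ring methylenes are the same throughout.

The other partner never changes: `[O-:3][N+:4]#[C:5]Br`. Here C5 carries the bromine and is drawn triple-bonded to N4, which has the formal positive charge. N4 is singly bonded to O3, which has the formal negative charge.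

The methyl member as a full labelled equation: `Br[C:5]#[N+:4][O-:3].C[C:2]1=[CH:9]CCC1=O>>C[C@@:2]12C(=O)CC[C@@H:9]1[C:5](Br)=[N:4][O:3]2`. Two bonds form in every member, C5-C9 and O3-C2. Note to self, to keep the labels straight: O3 goes to C2, the carbon with the group, and C5 goes to C9, the carbon with the hydrogen. C9-C2 drops to a single bond. C5-N4 is drawn triple in the reagent and double in the product. At the transition state, the reacting atoms C5, N4, O3, C2 and C9 form a ring of five atoms. The methoxycarbonyl member's transition state also carries the label s-cis, and that label belongs to this member alone.

The methyl product is `C[C@:2]12[O:3][N:4]=[C:5](Br)[C@H:9]1CCC2=O`, and the methoxy product is `CO[C@@:2]12[O:3][N:4]=[C:5](Br)[C@@H:9]1CCC2=O`. In each, the new ring shares C9-C2 with the old one. C2 ends up bonded to O3, C9, the ketone carbon and the varied group, with no hydrogen on it.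

Grouping by what is attached to C2: methyl and methoxycarbonyl join through carbon, methoxy joins through oxygen, and bromo puts the halogen directly on the ring. Methoxycarbonyl also brings its own carbonyl, which leaves C2 bonded to two carbonyl carbons in that member.

Next, what a forecaster expected from the structures alone. The forecaster reasoned that the enone would be a partner poor in electrons. It reasoned that the main orbital interaction would run from the nitrile oxide into the empty orbital of the alkene, and that anything lowering that orbital should speed the reaction. The forecaster expected the ester group to do this most strongly, because it would extend the acceptor system across C2. That should give it the lowest barrier of the four. Bromine would come next in the forecaster's view, since it should pull density away inductively. The forecaster thought that methyl would be a weak donor and should be slower than bromo. The forecaster argued that the methoxy group would push density into the double bond and raise the empty orbital. That should work against the carbonyl and give methoxy the highest barrier.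

Now the calculation. Energies are given in electronic energy at ωB97M-V/def2-TZVP//B3LYP-D3(BJ)/def2-SVP in the gas phase, unless something else is named, and a barrier is counted from the separated molecules. The blind forecast that the barriers would rise in the order the methoxycarbonyl member, the bromo member, the methyl member and the methoxy member does not hold: in rising order of the barrier in electronic energy above the separated molecules at ωB97M-V/def2-TZVP//B3LYP-D3(BJ)/def2-SVP in the gas phase: the methoxy member, 8.8 kcal/mol, and the methoxycarbonyl member, 9.0 kcal/mol, about the same; the methyl member, 10.9 kcal/mol, and the bromo member, 11.6 kcal/mol, about the same. The spread comes out as a range of 2.8 kcal/mol between the lowest and the highest value of the barrier in electronic energy above the separated molecules at ωB97M-V/def2-TZVP//B3LYP-D3(BJ)/def2-SVP in the gas phase in the series. Beside it goes a range of 4.3 kcal/mol between the lowest and the highest value of the barrier in electronic energy above the separated molecules at B3LYP-D3(BJ)/def2-SVP in the gas phase in the series.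

Now the reaction energies, one member at a time. Start with the methyl case, which has a reaction energy for the methyl member of -52.2 kcal/mol in electronic energy between the separate, relaxed molecules of the two sides at ωB97M-V/def2-TZVP//B3LYP-D3(BJ)/def2-SVP in the gas phase. With bromine on the ring the calculation has a reaction energy for the bromo member of -51.3 kcal/mol in electronic energy between the separate, relaxed molecules of the two sides at ωB97M-V/def2-TZVP//B3LYP-D3(BJ)/def2-SVP in the gas phase. Methoxy on C2 comes with a reaction energy for the methoxy member of -54.7 kcal/mol in electronic energy between the separate, relaxed molecules of the two sides at ωB97M-V/def2-TZVP//B3LYP-D3(BJ)/def2-SVP in the gas phase. That leaves a reaction energy for the methoxycarbonyl member of -50.8 kcal/mol in electronic energy between the separate, relaxed molecules of the two sides at ωB97M-V/def2-TZVP//B3LYP-D3(BJ)/def2-SVP in the gas phase. Does the reaction energy go along with the barrier here? Among the four members, in two of the three pairs that differ in both, the lower barrier in electronic energy above the separated molecules at ωB97M-V/def2-TZVP//B3LYP-D3(BJ)/def2-SVP in the gas phase goes with the lower reaction energy between the separate, relaxed molecules of the two sides, in the other one with the higher: the two do not go one way together; in one further pair the barrier differs though the reaction energy does not.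

On to the transition states themselves, with one convention to fix at the start. Bond orders are Wiberg bond orders in the IAO basis and charges are IAO charges, at B3LYP-D3(BJ)/def2-SVP. The transition state is early in all four members. For the forming carbon-carbon bond, in rising order of the length of C5-C9 at the transition state: the methoxycarbonyl member, 2.15 Å, and the bromo member, 2.16 Å, about the same; the methyl member, 2.22 Å; the methoxy member, 2.26 Å. Now O3-C2, the other new bond, in each member. The optimised structures have an O3-C2 distance of 2.48 Å at the transition state of the methyl member and an O3-C2 distance of 2.51 Å at the transition state of the bromo member. The remaining pair shows an O3-C2 distance of 2.67 Å at the transition state of the methoxy member and an O3-C2 distance of 2.45 Å at the transition state of the methoxycarbonyl member. C5-C9 is further along than O3-C2 at the transition state of the bromo member. And the O3-C2 distance at the transition state: does it go along with the barrier? Among the four members, in two of the three pairs that differ in both, the lower barrier in electronic energy above the separated molecules at ωB97M-V/def2-TZVP//B3LYP-D3(BJ)/def2-SVP in the gas phase goes with the longer O3-C2 distance at the transition state, in the other one with the shorter: the two do not go one way together; in one further pair the barrier differs though that distance does not.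

Charges next, atom by atom. For C5, the atom with the bromine, the optimised structures have C5 with a charge of -0.13 e at the transition state of the methyl member and C5 with a charge of -0.13 e at the transition state of the bromo member. The remaining pair shows C5 with a charge of -0.13 e at the transition state of the methoxy member and C5 with a charge of -0.11 e at the transition state of the methoxycarbonyl member. Moving to O3, the calculation has, in rising order of the charge on O3 at the transition state: the methoxy member, -0.34 e; the methyl member, -0.29 e, and the bromo member, -0.28 e, and the methoxycarbonyl member, -0.27 e, about the same. On the ring side, at the carbon with the hydrogen, in rising order of the charge on C9 at the transition state: the methoxy member, -0.16 e; the methyl member, -0.13 e, and the bromo member, -0.12 e, about the same; the methoxycarbonyl member, -0.09 e. At the carbon with the varied group, in rising order of the charge on C2 at the transition state: the bromo member, -0.12 e; the methoxycarbonyl member, -0.09 e; the methyl member, -0.01 e; the methoxy member, 0.17 e. Does the charge on C2 at the transition state go along with the barrier? Among the four members, in three of the four pairs that differ in both, the lower barrier in electronic energy above the separated molecules at ωB97M-V/def2-TZVP//B3LYP-D3(BJ)/def2-SVP in the gas phase goes with the more positive charge on C2 at the transition state, in the other one with the more negative.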